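`N#Cc1cccc(/[CH:2]=[CH:4]\[CH2:5][O:1][CH:3]=[CH2:9])c1`

Ring of atoms where the bonds change: six of them, running C2, C4, C5, O1, C3, C9 and back to C2, boat-shaped at the transition state. The starting material is `C=COC/C=C\c1cccc(C#N)c1`, labelled `N#Cc1cccc(/[CH:2]=[CH:4]\[CH2:5][O:1][CH:3]=[CH2:9])c1`. It is an ether. O1 links a vinyl group on one side to an allyl chain on the other. The vinyl group is C3, which carries one hydrogen, and C9, the terminal methylene. The allyl chain starts at C5, the methylene on oxygen, and continues through C4 and C2, the two alkene carbons, each with one hydrogen. C2, the end carbon of the chain, also carries the aryl ring: a benzene ring with a cyano group meta to C2. As drawn, the aryl ring on C2 and C5 on C4 stand cis across the double bond. The aryl ring and its cyano group lie outside the six reacting atoms, with the ring attached directly to C2.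

What happens at these atoms: C9-C2 forms and O1-C5 breaks. In the same step, C3-O1 rises to a double bond, C5-C4 rises to a double bond, C9-C3 drops to a single bond and C4-C2 drops to a single bond.

The product is `C=C[C@H](CC=O)c1cccc(C#N)c1`, labelled `N#Cc1cccc([C@@H:2]([CH2:9][CH:3]=[O:1])[CH:4]=[CH2:5])c1`, an aldehyde. O1 is the carbonyl oxygen on C3, and C3 keeps its hydrogen. C9 is a methylene between C3 and C2. C2 is a stereocentre bearing four different groups: its hydrogen, the aryl ring, the chain through C9, and a vinyl group made of C4 and the terminal methylene C5. The cyano group stays meta to C2 on the benzene ring.

A card of this reaction's class is counted over 49 reactions that we have computed ourselves, each with a path that joins its two ends; each is, as drawn, a Claisen-type [3,3]-sigmatropic rearrangement of an allyl vinyl or allyl aryl ether, sulfide or amine; all of them are computed here along the path that passes through a boat-shaped saddle point, start from a 6-substituted allyl vinyl ether, and vary in the (Z) group on the end carbon of the allyl part. The level is ωB97M-V/def2-TZVP//B3LYP-D3(BJ)/def2-SVP in the gas phase, the energies are electronic, and a barrier counts from the minimum at the reactant end of the path. The card's barriers have a median of 39.8 kcal/mol; eight of ten lie between 37.4 kcal/mol and 41.1 kcal/mol. As an estimate for a member left out, the median of the others has a mean absolute error of 1.4 kcal/mol; for 82% of the members it lies within two kcal/mol. The card's estimate for this reaction, made without it, comes to 39.6 kcal/mol. The barrier from the calculation itself is 40.5 kcal/mol. That lies inside the span of the card's middle eight tenths. The estimate is 0.9 kcal/mol too low; this miss is about as large as the card's mean error, 1.4 kcal/mol. At the saddle point, C9-C2: between 2.44 Å and 2.52 Å in eight of ten of the card's reactions, 2.49 Å by the card's estimate, 2.49 Å in the calculation; O1-C5: between 1.97 Å and 2.10 Å in eight of ten of the card's reactions, 2.03 Å by the card's estimate, 2.02 Å in the calculation. By how far its bonds have changed, this is a central transition state.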